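How far does the barrier of this step change between two kinds of calculation, and what do I allow for on a next step of its class?

Let us start with the reaction as drawn: `CO[C:9](/[CH:3]=[N:4]/C)=[CH:1]/[O:8][C:7](C)=O>>CO/[C:9](=[CH:3]/[N:4](C)[C:7](C)=O)[CH:1]=[O:8]`. The reactant carries an enol ester and an imine in one molecule. C7 is the carbonyl carbon of an acetyl group, and it sits on O8. O8 sits on C1, a CH carbon joined by a double bond to C9. C9 bears a methoxy group and is also joined to C3, the CH carbon of the imine, whose nitrogen N4 carries a methyl group. As drawn, from left to right, this step is a 1,5-shift of an acyl group from oxygen to nitrogen.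

The new bond N4-C7 forms and O8-C7 breaks. In the product, N4 bears the acetyl group beside its methyl group, and N4-C3 drops to a single bond. C3-C9 rises to a double bond. C1-O8 also rises to a double bond, which makes C1 an aldehyde carbon, and C9-C1 drops to a single bond.

The geometries come from B3LYP-D3(BJ)/def2-SVP; the barriers, electronic energies in the gas phase, count from the reactant at its lowest located minimum. 17.9 kcal/mol at B3LYP/def2-SVP, 14.7 kcal/mol at B3LYP-D3(BJ)/def2-SVP: this step's barrier moves by -3.2 kcal/mol between the two. That move has a median of -3.3 kcal/mol in its class (146 steps computed alike) and runs from -4.8 kcal/mol to -0.8 kcal/mol in eight of ten: this step lies inside that span. The barrier at B3LYP-D3(BJ)/def2-SVP of a next step computed alike is estimated by its barrier at B3LYP/def2-SVP with the class's median added, give or take 2.5 kcal/mol: eight of ten or more of the counted steps lay inside. This step's own barriers, 17.9 kcal/mol at B3LYP/def2-SVP and 14.7 kcal/mol at B3LYP-D3(BJ)/def2-SVP, differ by 3.2 kcal/mol; once the median is added the distance is 0.1 kcal/mol (the sum: 14.6 kcal/mol): within the allowance. This step is itself among the 146 steps counted.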